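Which groups sit on the reacting atoms? In `C[CH3:9].[H]/N=[CH:6]\[CH:3]=O>>C[CH2:9][CH:3]=O.N=[CH2:6]`, a methyl group sits on C9, a doubly bonded oxygen on C3 and a doubly bonded nitrogen on C6.

The class of this step gathers steps that start from two molecules, drawn from a public data set and recomputed at one level, in each of which, as here, a carbon-carbon bond forms, a carbon-hydrogen bond forms, a carbon-carbon bond breaks and a carbon-hydrogen bond breaks. The class takes in which changing bonds share an atom and leaves out all else in a structure; in size the members go up to 10 non-hydrogen atoms.

What are the two molecules? The one that offers C9 is ethane, `C[CH3:9]`, with H9 as one of the three hydrogens on that saturated carbon. The other, `[H]/N=[CH:6]\[CH:3]=O`, is an aldehyde and an imine linked through C3-C6, a single bond that stands between the two double bonds. C3 and C6 each bear one hydrogen, and the nitrogen bears one more. Both molecules are neutral and open-chain as drawn.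

Which bonds change? C9-H9 breaks, C3-C6 breaks, H9-C6 forms and C9-C3 forms. H9 is the one reacting atom that is a hydrogen; the other three are carbons. At the saddle point C9, H9, C6 and C3 form a ring of four atoms.

What is new in the products? The new bond C9-C3 joins the ethyl group to the aldehyde carbon in propanal, `C[CH2:9][CH:3]=O`. The new bond H9-C6 gives methanimine, `[CH2:6]=N`, whose C6 now bears two hydrogens and the nitrogen.

In this class two molecules meet at the saddle point; level, geometries and harmonic frequencies: B3LYP-D3(BJ)/def2-SVP; ideal gases, 298.15 K, 1 atm each; barriers count from the separated molecules. A Gibbs free energy of activation adds to the electronic barrier the changes in zero-point energy, thermal enthalpy and, times minus the temperature, entropy. In electronic energy the barrier is 75.8 kcal/mol, in free energy 84.6 kcal/mol: this step's correction comes to +8.8 kcal/mol. By itself the entropy term is +10.9 kcal/mol: two molecules that moved freely are one unit at the saddle point, and that motion is now vibration. In the 85 steps counted for this class the median correction is +9.8 kcal/mol, four in five from +8.4 kcal/mol to +11.1 kcal/mol; this step's correction lies inside that range. A margin of 1.4 kcal/mol around the electronic barrier plus 9.8 kcal/mol took in at least four in five of these steps: keep it for a further step. This step's own sum, 85.6 kcal/mol, misses the computed 84.6 kcal/mol by 1.0 kcal/mol: inside the margin.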